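Question: for the step `C=C[C:3]#[N+:1][O-:8].C/[N:6]=[CH:2]/CCC#N>>C=C[C:3]1=[N:1][O:8][C@H:2](CCC#N)[N:6]1C`, which bonds change between the labelled atoms, and how high is its barrier?

The step drawn here, read from left to right, is a 1,3-dipolar cycloaddition of a nitrile oxide to an imine.

Answer: in the nitrile oxide `C=C[C:3]#[N+:1][O-:8]`, C3 carries a vinyl group and is triple-bonded to N1, which bears a formal positive charge. N1 is bonded to O8, which bears a formal negative charge. In the imine `C/[N:6]=[CH:2]/CCC#N`, N6 carries a methyl group and is double-bonded to C2. C2 carries one hydrogen and a cyanoethyl chain, with two methylene units between C2 and the cyano group. Two bonds form: C3-N6 joins the nitrile oxide carbon to the imine nitrogen, and O8-C2 joins the oxygen to the imine carbon. C3-N1, a triple bond in the nitrile oxide, is a double bond in the product. N6-C2 drops to a single bond. The product `C=C[C:3]1=[N:1][O:8][C@H:2](CCC#N)[N:6]1C` holds a new five-membered ring. In it, N1 and O8 carry no formal charge, N6 bears three single bonds, and C2 is a stereocentre, drawn as one configuration.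

In the steps of this class two molecules meet at the saddle point; either barrier is a height above the separated molecules; energies, harmonic frequencies and geometries are from B3LYP-D3(BJ)/def2-SVP, each gas ideal, 1 atm, 298.15 K. A free energy of activation holds more than the electronic barrier: the changes in zero-point energy and thermal enthalpy, and the entropy change times minus the temperature. In free energy the barrier of this step reads 17.6 kcal/mol, in electronic energy 4.3 kcal/mol: they differ by the correction, +13.3 kcal/mol. By itself the entropy term is +12.9 kcal/mol: two molecules that moved freely are one unit at the saddle point, and that motion is now vibration. The median of the corrections over 76 counted steps of this class is +13.3 kcal/mol; between +11.8 kcal/mol and +14.5 kcal/mol lie four of five; the step told here lies inside that range. The class's lesson for a further step: electronic barrier plus 13.3 kcal/mol for the barrier in free energy; a margin of 1.5 kcal/mol covered at least four in five counted steps. Here: 4.3 kcal/mol plus 13.3 kcal/mol makes 17.6 kcal/mol, against 17.6 kcal/mol computed: 0.0 kcal/mol apart, inside the margin.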